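`O=[C:3]1[CH:8]=[CH:7][C@@:1]1(F)c1ccoc1`

On C1 of this cyclobutenone sit a fluorine atom and a furyl ring, and C1 carries no hydrogen. One ring neighbour of C1 is C3, the carbonyl carbon, which bears the oxygen. The other is C7, which bears one hydrogen and is joined by a double bond to C8, which also bears one hydrogen. The ring of the reactant holds four carbon atoms. The step as drawn is `O=[C:3]1[CH:8]=[CH:7][C@@:1]1(F)c1ccoc1>>O=[C:3]=[CH:8]/[CH:7]=[C:1](/F)c1ccoc1`. The step drawn here, read from left to right, is an electrocyclic ring opening of a cyclobutenone to a vinylketene.

Reading across the arrow, no atom leaves or joins, and the furan ring is drawn the same on both sides. C1 keeps its fluorine and its furyl ring, and C3 keeps its oxygen. C3-C1 breaks, and the ring is gone. C3-C8 rises to a double bond, so C3 is drawn as the ketene carbon, doubly bonded to both the oxygen and C8. C7-C1 rises to a double bond, and C8-C7 drops to a single bond.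

The drawings fix which bonds must change. They leave open how high the barrier is, where on the path the transition state lies, and how many stages the path has. Those three questions can be approached from the structures alone.

The forecaster reasoned from the parent cyclobutenone as its point of comparison. It reasoned that a fluorine turning outward and the conjugating furyl ring on C1 would both ease the breaking of C3-C1. The opening of the four-membered ring should help as well. The barrier should then lie a little under the parent value. The forecaster pictured a transition state with C3-C1 stretched and the ring termini partly rotated, and it thought the ketene and the new double bond would be only partly formed at that point. Such a geometry would be central, neither clearly like the reactant nor clearly like the product. The forecaster expected stretching and rotation to run as a single smooth motion. The path should therefore pass in one stage through its one transition state.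

The path now to be followed runs from the ring at the reactant end to the open chain at the product end. The level is B3LYP-D3(BJ)/def2-SVP in the gas phase and the energies are given in electronic energy, unless something else is named; a barrier is counted from the minimum at the reactant end of the path. The bond orders are of Wiberg's kind, in the IAO basis. The bond to watch along the way is C3-C1, the one that breaks. At 52% of the stretch of the path in which the bonds change the electronic energy at B3LYP-D3(BJ)/def2-SVP in the gas phase is 20.1 kcal/mol above the minimum at the reactant end of the path, with C3-C1 at 2.00 Å (bond order 0.52).

Where on the path does the saddle point sit? The transition state lies at 63% of the stretch of the path in which the bonds change. For the breaking bond, C3-C1 reaches half of its change at 57% of that stretch.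

How high is that saddle point? The climb to it comes out as a barrier in electronic energy above the minimum at the reactant end of the path at B3LYP-D3(BJ)/def2-SVP in the gas phase that comes to 22.0 kcal/mol. Beside it stands a barrier in electronic energy above the minimum at the reactant end of the path at ωB97M-V/def2-TZVP//B3LYP-D3(BJ)/def2-SVP in the gas phase that comes to 26.7 kcal/mol. On the height of the barrier, the blind forecast of 23.0 kcal/mol for the barrier in electronic energy above the minimum at the reactant end of the path at B3LYP-D3(BJ)/def2-SVP in the gas phase was 1.0 kcal/mol too high, which counts as a hit. The blind forecast that the transition state would be central holds: judged by how far the bond changes have come, the transition state is central.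

In how many stages do the bonds change? The forecast that the path would run in one stage holds: along the path the bonds change in one stage.

Past the saddle point, the question is what is left of the ring bond. At 98% of the stretch of the path in which the bonds change the electronic energy at B3LYP-D3(BJ)/def2-SVP in the gas phase is 9.9 kcal/mol above the minimum at the reactant end of the path, with C3-C1 at 2.47 Å (bond order 0.09). At 98% of that stretch the path is not yet at its end: the energy there lies 19.0 kcal/mol above the minimum at the product end of the path. The calculation gives a reaction energy of -9.1 kcal/mol in electronic energy between the minima at the two ends of the path at B3LYP-D3(BJ)/def2-SVP in the gas phase.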